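What does this step do to its two starting molecules: `CC(=O)OC[C:8](COC(C)=O)=[C:7]=O.FC(F)(F)[C:5]#[CH:9]>>CC(=O)OC[C:8]1(COC(C)=O)[C:7](=O)[CH:9]=[C:5]1C(F)(F)F`?

As drawn, from left to right, this step is a [2+2] cycloaddition of a ketene with an alkyne to a cyclobutenone.

Let us stay at the reactant end of the path for a while and read the two molecules as drawn. The ketene is `CC(=O)OC[C:8](=[C:7]=O)COC(C)=O`. Its C7 carries the oxygen and is joined by a double bond to C8. C8 carries two identical arms, each a methylene group joined to the oxygen of an ester group. The alkyne is `[CH:9]#[C:5]C(F)(F)F`. Its C5 and C9 are joined by a triple bond; C5 carries the trifluoromethyl group and C9 carries the hydrogen.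

Now compare the product, `CC(=O)OC[C:8]1(COC(C)=O)[C:7](=O)[CH:9]=[C:5]1C(F)(F)F`. It holds a four-membered ring. Reading round that ring, the atoms go C8, C7, C9, C5. Two bonds form, C8-C5 and C7-C9. C8-C7 drops to a single bond. C9-C5 is drawn as a double bond in the ring, where the alkyne has a triple bond. C8 keeps both arms, C5 keeps the trifluoromethyl group, C7 keeps its oxygen as the carbonyl group of the ring, and C9 keeps its hydrogen.

The drawing tells us where the atoms end up. It leaves open how high the path climbs, where the transition state lies on it, and how the two new bonds share the work.

Two conventions come next. Energies are given in electronic energy at B3LYP-D3(BJ)/def2-SVP in the gas phase and a barrier is counted from the complex of the two partners, unless something else is named. The bond orders are of Wiberg's kind, in the IAO basis.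

Now watch the pair C7 and C9 beside the pair C8 and C5: 25% into the stretch of the path in which the bonds change, the electronic energy at B3LYP-D3(BJ)/def2-SVP in the gas phase stands at 29.5 kcal/mol above the complex of the two partners; C8-C5 is 2.68 Å long (bond order 0.19), C7-C9 is 1.70 Å long (0.60).

How high does the path go? The calculation gives a barrier of 29.6 kcal/mol in electronic energy above the complex of the two partners at B3LYP-D3(BJ)/def2-SVP in the gas phase. Beside it stands a barrier of 36.6 kcal/mol in electronic energy above the complex of the two partners at ωB97M-V/def2-TZVP//B3LYP-D3(BJ)/def2-SVP in the gas phase.

Where does the transition state lie? 28% of the stretch of the path in which the bonds change lies before the transition state. And what kind of transition state is it? Judged by how far the bond changes have come at the transition state, 45% on average (under 40% early, over 60% late), the transition state is central; the per cent of the stretch says where it lies on the way, which is another measure.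

Do C7-C9 and C8-C5 change together, or one after the other? Along the path C7-C9 changes before C8-C5. Which of the two is further along at the transition state? C7-C9 is further along than C8-C5 at the transition state. At what points are they half changed? C7-C9 is half changed at 22% of the stretch of the path in which the bonds change, and C8-C5 is half changed at 52% of that stretch. The path has a single stage.

Now return to C8 and C5, and to C7 and C9: 98% into the stretch of the path in which the bonds change, the electronic energy at B3LYP-D3(BJ)/def2-SVP in the gas phase stands at 3.9 kcal/mol below the complex of the two partners; C8-C5 is 1.73 Å long (bond order 0.87), C7-C9 is 1.48 Å long (1.00).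

The path goes on beyond the point at 98% of that stretch: the energy there is still 37.4 kcal/mol above the minimum at the product end of the path. The step has a reaction energy that comes to -41.3 kcal/mol in electronic energy between the minima at the two ends of the path at B3LYP-D3(BJ)/def2-SVP in the gas phase.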